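`N#CC[C@H:7]1C[NH:8]1`

On C7 of `N#CC[C@H:7]1C[NH:8]1` sit H7 and a methylene arm ending in a cyano group, on N8 a single hydrogen, and the step as drawn leads to `N#CC[C-:7]1C[NH2+:8]1`. What changes in this step is this: a hydrogen-nitrogen bond forms and a carbon-hydrogen bond breaks; the class of this step holds steps that start from one molecule, taken from two public data sets and computed anew, that share one pattern of such changes with it. The class takes in which changing bonds share an atom and leaves out all else in a structure; in size the members go up to 9 non-hydrogen atoms. The reactant is a saturated three-membered ring of two carbons and one nitrogen. C7 and N8 are bonded to each other in that ring, and its third member is an unlabelled methylene. C7 is the one stereocentre drawn, and its four different substituents are H7, the arm, the ring methylene and N8. One methylene separates C7 from the cyano group. Both C7 and N8 are neutral as drawn. H7 is the one atom that changes partner: C7-H7 breaks and N8-H7 forms, and the hydrogen passes between two atoms that share a ring bond. In the product C7 bears a formal negative charge and three bonds to heavy atoms, with no hydrogen on it; N8 bears a formal positive charge and two hydrogens, H7 among them. Counted from the minimum at the reactant end of the path: electronic energies, gas phase, geometries from B3LYP-D3(BJ)/def2-SVP throughout. 76.7 kcal/mol at B3LYP/def2-SVP, 76.3 kcal/mol at B3LYP-D3(BJ)/def2-SVP: this step's barrier moves by -0.4 kcal/mol between the two. The class's own record, 223 steps computed alike: a median move of -0.2 kcal/mol, eight of ten from -0.6 kcal/mol to +0.2 kcal/mol: this step lies inside that span. A small median move, -0.2 kcal/mol: the allowance is what to mind; the barrier at B3LYP-D3(BJ)/def2-SVP of a next step computed alike is estimated by its barrier at B3LYP/def2-SVP with the class's median added, give or take 0.4 kcal/mol: in the class itself that held for eight of ten or more of the steps. Taken as it is, this step's barrier at B3LYP/def2-SVP misses the one at B3LYP-D3(BJ)/def2-SVP by 0.4 kcal/mol; with the median added it reads 76.5 kcal/mol and misses by 0.2 kcal/mol: within the allowance. This step belongs to the 223 steps counted.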